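I look at the drawing: `COC(=O)[C@@H:5]1N(Cc2ccc(C)cc2)C(=O)CC1.c12c(cccc2)C([N:6](C1=O)[O:7])=O>>c1cc(C)ccc1CN1C(CC[C:5]1C(=O)OC)=O.O=C1c2ccccc2C(=O)[N:6]1[OH:7]`

Read left to right, the step is a hydrogen atom transfer to the phthalimide N-oxyl radical.

I read the substrate. It holds a five-membered ring with one nitrogen and one ring carbonyl. C5 sits in that ring. It bears H5 and the ester group, and it is bonded to the ring nitrogen. That nitrogen also carries a benzyl group with a methyl on its benzene ring. Now the other partner. The phthalimide oxyl has O7 on N6, and N6 stands between two carbonyl groups. C5-H5 breaks. H5-O7 forms. In the products, C5 has lost H5, and O7 bears it.

I take the forecast next. The forecaster saw the structures, the bonds that change, the method and the questions, and no number. The forecaster reasoned that the electrophilic oxygen radical would take H5 from C5. It argued that the lactam nitrogen and the ester group should both stabilize the carbon radical, and that this should weaken C5-H5. The forecaster judged that the oxyl would be polarity-mismatched with the ester side of C5. It reasoned that zero-point loss should reduce the electronic barrier. It expected the ordering of the two partners to raise the free energy again. It then guessed one figure for the free energy barrier.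

Now the lengths. The forecaster pictured H5 near the centre between C5 and O7. It reasoned that oxygen-hydrogen bonds are intrinsically shorter, so H5-O7 should be shorter than C5-H5.

Now the calculation. Gas-phase free energy (298 K, 1 atm, low modes after Grimme) is meant, counted from the complex of both partners. Behind both energies and geometries stands a neural network potential named OrbMol v2. The potential was trained to match ωB97M-V/def2-TZVPD. A small network taught on like steps at the potential's target DFT level adjusted the electronic energies and left the geometries unchanged.

I want the height of the step. I read a barrier that comes to 17.5 kcal/mol. The blind guess of 13.0 kcal/mol for the barrier lay 4.5 kcal/mol too low. Only one starting arrangement and conformer of the partners was followed.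

Next, the balance of the step. I note an energy change of -7.0 kcal/mol between the minima at either end, with the products still together as one complex.

Then the oxyl's own framework. I write down N6-O7 measuring 1.25 Å at the path's reactant end, N6-O7 measuring 1.32 Å in the transition structure and N6-O7 measuring 1.36 Å at the path's end.

I turn to the bond that breaks. I note C5-H5 measuring 1.09 Å at the path's reactant end, and then C5-H5 measuring 1.27 Å at the transition state. The forecast of 1.30 Å for C5-H5 turned out 0.03 Å too long.

Now the bond that forms. I write down H5-O7 measuring 0.98 Å at the path's product end and H5-O7 measuring 1.30 Å in the transition state. The forecast of 1.21 Å for H5-O7 proved 0.09 Å too short. The drawing leaves out a hydrogen bond from the former H5 to a carbonyl oxygen (two bonds from C5), present at the end. The thermal terms stem from the potential without the correction.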